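One molecule stands at the start of both paths: the cyclic ketone `CC(C)[C:8]1=[CH:7][C@H:4](C)[C:1](=[O:5])[CH2:3]1`. Its ring has five atoms as drawn, with a carbon-carbon double bond, an isopropyl group on one alkene carbon and a methyl group on the carbon next to the carbonyl. Two ring bonds at the carbonyl carbon C1 are the ones to watch: one runs to C3, a methylene carbon, and the other runs to C4, the carbon bearing the methyl group.

Both paths remove the carbonyl carbon from the ring, and the list of changing bonds is identical on each. C4-C1 breaks and C3-C1 breaks, and C1 departs with O5 as carbon monoxide, `[C-]#[O+]`. C4-C7 rises to a double bond, C8-C3 rises to a double bond, C1-O5 rises to a triple bond, and C7-C8 drops to a single bond. The ring opens into a diene with the isopropyl group on C8 and a terminal methylene at C3.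

The paths part at one feature: the geometry of the new C4-C7 double bond. The methyl group on C4 and the carbon C8 on C7 stand on the same side of that bond in the Z-alkene and on opposite sides in the E-alkene. Written with its labels, the Z-alkene path is `CC(C)[C:8]1=[CH:7][C@H:4](C)[C:1](=[O:5])[CH2:3]1>>CC(C)[C:8](/[CH:7]=[CH:4]\C)=[CH2:3].[C-:1]#[O+:5]`, and the E-alkene path is `CC(C)[C:8]1=[CH:7][C@H:4](C)[C:1](=[O:5])[CH2:3]1>>CC(C)[C:8](/[CH:7]=[CH:4]/C)=[CH2:3].[C-:1]#[O+:5]`. Each path is one reaction step with one transition state.

Three questions stand open. How far have the two breaking bonds stretched at each transition state? How high is each barrier? And in which geometric feature do the two transition states differ?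

For any statement on how far a bond has come, bond orders are Wiberg bond orders in the IAO basis, at B3LYP-D3(BJ)/def2-SVP. Take the Z-alkene path. At its saddle point, C4-C1 at the Z-alkene transition state, 2.09 Å, is shorter than C3-C1, 2.17 Å. The E-alkene path reaches a saddle point of its own, where C4-C1 at the E-alkene transition state, 2.13 Å, is longer than C3-C1, 2.08 Å. In terms of progress, at the E-alkene transition state, C4-C1 and C3-C1 are about equally far along. For the place of the saddle point along the reaction, the transition state is central in both paths.

Now the energies. The level is ωB97M-V/def2-TZVP//B3LYP-D3(BJ)/def2-SVP in the gas phase and the energies are given in electronic energy, unless something else is named; a barrier is counted from the reactant at its lowest located minimum. For the two paths, from the Z-alkene path to the E-alkene path the barrier in electronic energy above the reactant at its lowest located minimum at ωB97M-V/def2-TZVP//B3LYP-D3(BJ)/def2-SVP in the gas phase goes down by 5.2 kcal/mol, from 60.9 kcal/mol to 55.7 kcal/mol. In the calculation, the E-alkene path is favoured over the Z-alkene path, of the paths computed. How far that gap hangs on the method can be judged from a second comparison: the barrier in electronic energy above the reactant at its lowest located minimum at B3LYP-D3(BJ)/def2-SVP in the gas phase on the Z-alkene path, 57.6 kcal/mol, is higher than that on the E-alkene path, 52.7 kcal/mol. The end points of the two paths have energies of their own: the reaction energy in electronic energy between the separate, relaxed molecules of the two sides at ωB97M-V/def2-TZVP//B3LYP-D3(BJ)/def2-SVP in the gas phase on the E-alkene path, 25.1 kcal/mol, is lower than that on the Z-alkene path, 27.5 kcal/mol.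

What, then, tells the two transition states apart? The two paths are about the same in the mean share of their change in bond order that the two breaking bonds have made and the synchronicity, all at the transition state. The contrast lies in the individual distances. At the carbon bearing the methyl group, C4-C1 at the Z-alkene transition state, 2.09 Å, is shorter than that bond at the E-alkene transition state, 2.13 Å. At the methylene carbon, C3-C1 at the E-alkene transition state, 2.08 Å, is shorter than that bond at the Z-alkene transition state, 2.17 Å. Does the C3-C1 distance at the transition state go along with the barrier?

In this pair the lower barrier in electronic energy above the reactant at its lowest located minimum at ωB97M-V/def2-TZVP//B3LYP-D3(BJ)/def2-SVP in the gas phase goes with the shorter C3-C1 distance at the transition state.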